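Two chlorines on one carbon, and a terminal alkyne carrying a carbonate on its methylene: those are the groups to note in `[Cl:7][C:4][Cl:9].COC(=O)OC[C:1]#[CH:2]>>COC(=O)OC[C:1]1=[CH:2][C@@:4]1([Cl:7])[Cl:9]`.

The step drawn here, read from left to right, is an addition of a singlet carbene to an alkyne (a cyclopropene forms).

The carbene is a three-atom molecule: C4 is the central carbon, with Cl7 and Cl9 as its two substituents and nothing else attached. It carries no hydrogen, and the drawing puts no formal charge on it. The alkyne partner is methyl propargyl carbonate, and its triple bond runs between C1 and C2. C2 is the end of the chain and bears one hydrogen. C1 is the inner alkyne carbon and bears a methylene group. That methylene is tied to an oxygen of the carbonate, whose central carbon also holds a carbonyl oxygen and a methoxy group. The two alkyne carbons therefore carry different substituents: a hydrogen on C2, and the carbonate-bearing methylene on C1. The carbonate is drawn identically on both sides of the arrow, and no bond in it changes.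

Between the partners, two new bonds are needed, both from C4: C4-C1 forms and C4-C2 forms, in the same step. C2-C1, a triple bond in the alkyne, is a double bond in the product. Every atom of both reactants appears in the product. What is new in it is a three-membered ring of C1, C2 and C4 with a double bond inside: C4 now bears both chlorines and two ring carbons, C2 its hydrogen, and C1 the methylene arm.

Barriers from the complex of the two partners, in electronic energy, in the gas phase, on geometries optimised at B3LYP-D3(BJ)/def2-SVP. From the separated molecules this step's barrier at B3LYP-D3(BJ)/def2-SVP reads -1.4 kcal/mol: the minus sign means that the saddle point lies below them; they first bind to a complex 4.9 kcal/mol below them, and from that complex the barriers here are counted. Keep basis-set superposition in mind: with a double-zeta basis, partners that sit close use each other's basis functions, so the complex and the saddle point both come out a few kcal/mol too low relative to the separated molecules. From B3LYP-D3(BJ)/def2-SVP to B3LYP-D3(BJ)/def2-TZVP this step's barrier goes from 3.5 kcal/mol to 4.7 kcal/mol: by +1.2 kcal/mol. For that change the class's median is +0.6 kcal/mol over 111 steps computed alike; eight of ten lie between 0.0 kcal/mol and +1.1 kcal/mol; this step lies over the upper end of that span. A next step of this class computed alike: its barrier at B3LYP-D3(BJ)/def2-SVP plus the class's median, give or take 0.6 kcal/mol, is what to expect at B3LYP-D3(BJ)/def2-TZVP: it held in eight of ten or more of these steps. On this step itself 3.5 kcal/mol with the median added gives 4.1 kcal/mol, 0.6 kcal/mol from the 4.7 kcal/mol at B3LYP-D3(BJ)/def2-TZVP: within that allowance; that allowance is the span's longer side: a step can lie beyond the nearer end of the span and within the allowance; with nothing added the two barriers lie 1.2 kcal/mol apart; this step is itself among the 111 steps counted.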